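`[H]/[N:5]=[C:7](\C=O)C[C:2](=C)[CH2:3][OH:8]`

The ring of six atoms in which the bonds change at the saddle point runs through C2, C3, O8, H8, N5 and C7 and closes at C2, in the reaction as drawn: `[H]/[N:5]=[C:7](\C=O)C[C:2](=C)[CH2:3][OH:8]>>[O:8]=[CH2:3].C=[C:2]1C[C:7]1(C=O)[NH2:5]`. The steps of one class all share one pattern of changing bonds between the same elements; in this step a carbon-carbon bond forms, a hydrogen-nitrogen bond forms, a carbon-carbon bond breaks, a hydrogen-oxygen bond breaks, a carbon-oxygen single bond becomes a double bond and a carbon-nitrogen double bond becomes a single bond; the members are steps that start from one molecule, taken from a public data set and computed anew. The class takes in which changing bonds share an atom and leaves out all else in a structure; in size the members go up to 10 non-hydrogen atoms.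

The reactant is an open-chain imine that also carries an aldehyde, an alkene and an alcohol. N5 is the imine nitrogen, with one hydrogen of its own and a double bond to C7. C7 bears the formyl group and a methylene carbon, and that methylene carbon joins it to C2. C2 carries a methylene end through a carbon-carbon double bond, and its third neighbour is C3. C3 is a methylene carbon that holds the hydroxyl group, in which O8 is bonded to H8. At the hydrogen, O8-H8 breaks and N5-H8 forms, while C7-N5 drops to a single bond. At the carbon skeleton, C3-C2 breaks and C7-C2 forms, while C3-O8 rises to a double bond. Two molecules result. C3 and O8 make up formaldehyde. In the other molecule, the new bond C7-C2 closes a three-membered ring with the methylene carbon between them, and C7 now bears the amino group at N5 in addition to the formyl group.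

In this class one molecule passes through the saddle point; level, geometries and harmonic frequencies: B3LYP-D3(BJ)/def2-SVP, gas phase; both barriers count from the minimum at the reactant end of the path. At absolute zero the vibrations still hold energy, the zero-point energy; its change up to the saddle point corrects the electronic barrier. For this step the calculation gives 64.8 kcal/mol in electronic energy and 61.2 kcal/mol with zero-point energy: its correction is -3.6 kcal/mol. 30 steps counted for the class: a median correction of -3.0 kcal/mol, four in five between -4.1 kcal/mol and -2.1 kcal/mol; this step's correction lies inside that range. With 3.0 kcal/mol taken off, the electronic barrier met the barrier with zero-point energy within 1.1 kcal/mol in at least four of five counted steps; the same serves for a further step of the class. Applied here the rule yields 61.8 kcal/mol, the calculation 61.2 kcal/mol; that leaves 0.6 kcal/mol, which is inside the margin.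

How often such an estimate holds was counted on some computed cases of the class; for further cases it may hold less often.

This step's electronic barrier is better taken from ωB97M-V/def2-TZVP, which on the same geometries gives 73.0 kcal/mol.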